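Start with the drawing. The azide `CC(C)(C)[N:8]=[N+:5]=[N-:7]` has a tert-butyl group on N8, the nitrogen at one end of its chain of three nitrogens. N5 stands in the middle and carries the formal plus charge, and N7 at the far end carries the formal minus charge and no group at all. The alkene `[CH2:9]=[C:6](C)C` is lopsided: C6 holds two methyl groups and C9 is a methylene end. With labels on, these are `CC(C)(C)[N:8]=[N+:5]=[N-:7]` and `C[C:6](C)=[CH2:9]`.

Each end of the azide has to find one alkene carbon, and there are two ways to pair them up. One pairing has N8 bonding to C6 and N7 bonding to C9, the path named substituted carbon at substituted nitrogen: `CC(C)(C)[N:8]=[N+:5]=[N-:7].C[C:6](C)=[CH2:9]>>CC(C)(C)[N:8]1[N:5]=[N:7][CH2:9][C:6]1(C)C`. Its product `CC(C)(C)[N:8]1[N:5]=[N:7][CH2:9][C:6]1(C)C` has the tert-butyl nitrogen N8 joined directly to the dimethyl carbon C6. The other pairing has N8 bonding to C9 and N7 bonding to C6, the path named substituted carbon at terminal nitrogen: `CC(C)(C)[N:8]=[N+:5]=[N-:7].C[C:6](C)=[CH2:9]>>CC(C)(C)[N:8]1[N:5]=[N:7][C:6](C)(C)[CH2:9]1`. Its product `C[C:6]1(C)[CH2:9][N:8](C(C)(C)C)[N:5]=[N:7]1` has N8 joined to the methylene carbon and N7 joined to the dimethyl carbon. Either way two bonds form and the product holds a ring of five atoms. In both drawn products N5 and N7 share a double bond, C6 and C9 share a single bond, and N8 has three single bonds: to the tert-butyl carbon, to N5 and to its new ring carbon.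

From these structures alone the forecaster reasoned that the two methyl groups would push electron density toward C9, which should make C9 the nucleophilic carbon. It mistook N8 for the electrophilic end of the azide and N7 for the nucleophilic end, though in an azide the substituted nitrogen is the nucleophilic end and the terminal nitrogen the electrophilic one. On that mistaken premise, C9 should attack N8, and C6 should take up N7. The forecaster argued that the rival pairing would press the dimethyl carbon C6 against the tert-butyl nitrogen N8. The forecaster expected that the substituted carbon at terminal nitrogen path would have the lower barrier.

Unless something else is named, barriers are counted from the separated molecules and given in electronic energy, in the gas phase, at ωB97M-V/def2-TZVP//B3LYP-D3(BJ)/def2-SVP. The blind forecast that the substituted carbon at terminal nitrogen path would have the lower barrier does not hold: the barrier in electronic energy above the separated molecules at ωB97M-V/def2-TZVP//B3LYP-D3(BJ)/def2-SVP in the gas phase on the substituted carbon at terminal nitrogen path, 21.9 kcal/mol, and that on the substituted carbon at substituted nitrogen path, 22.4 kcal/mol, are about the same. Put as one gap, the barrier in electronic energy above the separated molecules at ωB97M-V/def2-TZVP//B3LYP-D3(BJ)/def2-SVP in the gas phase of the substituted carbon at substituted nitrogen path and that of the substituted carbon at terminal nitrogen path lie 0.5 kcal/mol apart, which counts as about the same. The substituted carbon at terminal nitrogen path and the substituted carbon at substituted nitrogen path lie too close to name a winner.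

What do the two saddle points look like? On each path the reacting atoms form a ring of five atoms. Charges are IAO charges and bond orders are Wiberg bond orders in the IAO basis, at B3LYP-D3(BJ)/def2-SVP. The transition state is early in both paths. The two paths are about the same in the mean share of their change in bond order that the two forming bonds have made and the charge on N7, all at the transition state.

The differences start with synchronicity. The synchronicity at the transition state of the substituted carbon at substituted nitrogen path, 0.84, is smaller than that at the transition state of the substituted carbon at terminal nitrogen path, 0.98.

Next, the nitrogen that carries the tert-butyl group. At that atom, the charge on N8 at the transition state of the substituted carbon at terminal nitrogen path, -0.21 e, is more positive than that at the transition state of the substituted carbon at substituted nitrogen path, -0.25 e.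

Then the alkene carbons, one path at a time. Here the two carbons carry -0.26 e on C9 at the transition state of the substituted carbon at terminal nitrogen path and 0.03 e on C6. In the rival pairing they carry -0.29 e on C9 at the transition state of the substituted carbon at substituted nitrogen path and 0.08 e on C6.

Each path closes its own ring, with the dimethyl carbon in a different place, so the two products are worth a look as well. For these two rings, the reaction energy in electronic energy between the separate, relaxed molecules of the two sides at ωB97M-V/def2-TZVP//B3LYP-D3(BJ)/def2-SVP in the gas phase on the substituted carbon at substituted nitrogen path, -25.7 kcal/mol, is higher than that on the substituted carbon at terminal nitrogen path, -30.5 kcal/mol.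

Finally, for a second look at the barriers, the barrier in electronic energy above the separated molecules at B3LYP-D3(BJ)/def2-SVP in the gas phase on the substituted carbon at terminal nitrogen path, 16.1 kcal/mol, and that on the substituted carbon at substituted nitrogen path, 16.1 kcal/mol, are about the same.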